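The forecaster's first thought was that this ring should shed sulfur dioxide in one event, with both carbon-sulfur bonds stretching at once. Here is the reaction you are looking at: `O=[S:3]1(=O)[CH2:8][CH:5]=[CH:1][C@@H:4]1Cc1ccccc1>>O=[S:3]=O.c1ccc(C/[CH:4]=[CH:1]\[CH:5]=[CH2:8])cc1`.

Read the drawing with me. The ring has five atoms: S3, C8, C5, C1 and C4. The sulfur carries two oxygens, C5 and C1 share the ring's double bond, and the benzyl group stands on C4. What has to happen? C8-S3 and C4-S3 break and sulfur dioxide leaves. In the open chain that remains, C8-C5 rises to a double bond, C1-C4 rises to a double bond, and C5-C1 drops to a single bond.

Now suppose you have nothing but that drawing. How high should the barrier be? The forecaster pictured a barrier set mainly by the stretching of the two polar carbon-sulfur bonds, until the new pi bonds repaid the cost. What would the benzyl group add? The forecaster reasoned that it would slightly weaken C4-S3, and it expected that end to leave first. The forecaster also noted the drawn diene, with the benzyl group cis across the new C1-C4 double bond. It argued that the group would have to turn inward, where it should brush against the inner hydrogen on C8 and the departing sulfur dioxide. That inward turn should cost some extra energy, so the forecaster judged the barrier to lie a little higher for it.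

And the geometry at the top? The forecaster expected both carbon-sulfur bonds to be clearly stretched, with C4-S3 the longer of the two and C8-S3 the shorter. The diene was expected to be largely formed and both bonds substantially but incompletely broken, so the forecaster concluded that the transition state would be central.

Let us turn to the calculation. One ground rule before any energy appears: barriers are counted from the reactant at its lowest located minimum; unless something else is named they are given in electronic energy with zero-point energy, in the gas phase, at M06-2X/def2-TZVP//B3LYP-D3(BJ)/def2-SVP. The saddle point carries a single imaginary frequency of 354i cm-1, and the path has a single stage.

How high is the climb? The calculation arrives at a barrier of 33.9 kcal/mol in electronic energy with zero-point energy above the reactant at its lowest located minimum at M06-2X/def2-TZVP//B3LYP-D3(BJ)/def2-SVP in the gas phase. The blind forecast of 35.0 kcal/mol for the barrier in electronic energy with zero-point energy above the reactant at its lowest located minimum at M06-2X/def2-TZVP//B3LYP-D3(BJ)/def2-SVP in the gas phase was 1.1 kcal/mol too high, which counts as a hit. For the step as a whole, you can write down a 13.5 kcal/mol reaction energy in electronic energy with zero-point energy between the separate, relaxed molecules of the two sides at M06-2X/def2-TZVP//B3LYP-D3(BJ)/def2-SVP in the gas phase.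

Next, look at the methylene end of the ring. The path opens with C8-S3 measuring 1.84 Å at the reactant end of the path and arrives at C8-S3 measuring 2.31 Å at the transition state. The forecast of 2.30 Å for C8-S3 was 0.01 Å too short, which counts as a hit.

What about the end that bears the benzyl group? The path opens with C4-S3 measuring 1.86 Å at the reactant end of the path and arrives at C4-S3 measuring 2.38 Å at the transition state. The forecast of 2.50 Å for C4-S3 was 0.12 Å too long, which counts as a hit. Put the two side by side and you see that C4-S3 at the transition state, 2.38 Å, is longer than C8-S3, 2.31 Å.

Now for the bonding itself, where charges are IAO charges and bond orders are Wiberg bond orders in the IAO basis, at B3LYP-D3(BJ)/def2-SVP. What happens on the sulfur? The optimised structures take it from S3 with a charge of 1.89 e at the reactant end of the path to S3 with a charge of 1.50 e at the transition state.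

In the carbon chain you find a bond order of 1.36 for C8-C5, a bond order of 1.35 for C1-C4 and a bond order of 1.52 for C5-C1. On the sulfur side, the bond order of C8-S3 at the transition state, 0.36, and that of C4-S3, 0.32, are about the same.

How do the two breaking bonds move in the mode that crosses the saddle? C8-S3 makes up 53% of the stretching of the two breaking bonds in the imaginary mode, and C4-S3 makes up 47% of the stretching of the two breaking bonds in the imaginary mode. Along the path C4-S3 and C8-S3 change together.

Where does that leave the transition state? C8-S3 has covered 54% of the way to its product bond order at the transition state, and C4-S3 has covered 56% of the way to its product bond order. C4-S3 and C8-S3 are about equally far along at the transition state. On average the two breaking bonds stand at 55% of their change in bond order at the transition state. The blind forecast that the transition state would be central holds: this is a central transition state.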